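Two bonds concern us in `N(C(=O)c1nc2n(ccc[n:7]2)c1)Cc1nnn(c1)Cc1ccccc1F.C[CH2:5][Br:8]>>c1n2c([n+:7]([CH2:5]C)ccc2)nc1C(NCc1cn(Cc2c(F)cccc2)nn1)=O.[Br-:8]`: N7-C5 forms and C5-Br8 breaks.

What happens here is an SN2 attack on an alkyl halide by a pyridine-type nitrogen.

Let us read the board slowly. N7 stands in the six-membered ring of the fused bicycle, bonded to two ring carbons. C5 is the methylene carbon of the bromoethane, bonded to a methyl carbon and to Br8. On the right, N7 carries the formal positive charge and Br8 has become a bromide anion. The amide arm, with its triazole and fluorobenzyl group, appears unchanged on both sides.

How high is the barrier of this step? And when we quote one number for it, what kind of energy is that number, and from where do we count it?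

Before any number, we fix the convention: energies are gas-phase electronic energy, counted from the separated molecules, if nothing else is said. Behind energies and coordinates stands OrbMol v2, a neural network potential.

For the saddle point of our step, that convention yields a barrier that comes to 28.0 kcal/mol above the separated molecules, in electronic energy. The barrier belongs to a single starting conformer.

The treatment of low modes after Grimme gives each vibration an entropy between that of a harmonic oscillator and that of a free rotor, nearer the rotor the softer the vibration, while zero-point energy and enthalpy stay harmonic.

The barrier counted from the isolated molecules goes up by 14.1 kcal/mol when free energy (298 K, 1 atm, Grimme's treatment of low modes) replaces electronic energy. On the board we now write a barrier that comes to 42.1 kcal/mol above the isolated molecules, in free energy.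

Now the other question: where does the count begin? Two partners offer us two zeros, the molecules apart and the two partners held together on the reactant side.

For the same saddle point, the second zero yields a barrier that comes to 35.9 kcal/mol above the partners' complex, in electronic energy. The electronic barrier is 7.9 kcal/mol higher from the partners' complex than from the separated molecules.

Free energy on that second zero brings a barrier that comes to 36.3 kcal/mol above the complex of both partners, in free energy. The potential approximates ωB97M-V/def2-TZVPD.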